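`C[S@@:3](=[N:9]S(=O)(=O)c1ccoc1)[C:1](C)(C)[CH3:4]`

S3 carries a methyl group and a tert-butyl group, the latter attached through its central carbon C1, and it has a double bond to N9. N9 bears a sulfonyl group that ends in a furan ring. C4 is one of the tert-butyl methyl carbons, and H4 is one of its hydrogens. Drawn out, the step is `C[S@@:3](=[N:9]S(=O)(=O)c1ccoc1)[C:1](C)(C)[CH3:4]>>C[S:3][NH:9]S(=O)(=O)c1ccoc1.C[C:1](C)=[CH2:4]`.

The step drawn here, read from left to right, is a syn elimination of a sulfilimine over five centres, the nitrogen taking the beta hydrogen, giving an alkene and a sulfenamide.

Reading the two sides, H4-N9 forms, while H4-C4 and C1-S3 break. C4-C1 rises to a double bond, S3-N9 drops to a single bond, and the carbon piece leaves as an alkene.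

The forecaster reasoned that the tertiary carbon C1 would leave the C1-S3 bond weak. It reasoned that the sulfonyl group would make N9 less basic and push the barrier up somewhat. It expected the strong new H4-N9 bond to help pay for that. For the overall energy, the forecaster reasoned that the bonds traded would balance. It expected the loss of the polarized sulfur-nitrogen bond to make the split into two molecules give off energy.

Time to put a figure on the climb: what follows is electronic energy at ωB97M-V/def2-TZVP on geometries from B3LYP-D3(BJ)/def2-SVP in the gas phase, with each barrier counted from the reactant at its lowest located minimum, wherever nothing else is named. The saddle point lies at a 31.0 kcal/mol barrier at ωB97M-V/def2-TZVP//B3LYP-D3(BJ)/def2-SVP in the gas phase, in electronic energy, above the reactant at its lowest located minimum. The blind forecast of 24.0 kcal/mol for the barrier in electronic energy above the reactant at its lowest located minimum at ωB97M-V/def2-TZVP//B3LYP-D3(BJ)/def2-SVP in the gas phase was 7.0 kcal/mol too low.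

That bare figure is one way of quoting this saddle point, and a working chemist will meet others. Next along comes zero-point energy, with a 27.3 kcal/mol barrier at ωB97M-V/def2-TZVP//B3LYP-D3(BJ)/def2-SVP in the gas phase, in electronic energy with zero-point energy, above the reactant at its lowest located minimum. Enthalpy comes next, with a 27.3 kcal/mol barrier at ωB97M-V/def2-TZVP//B3LYP-D3(BJ)/def2-SVP in the gas phase, in enthalpy, above the reactant at its lowest located minimum. Free energy brings a 27.6 kcal/mol barrier at ωB97M-V/def2-TZVP//B3LYP-D3(BJ)/def2-SVP in the gas phase, in free energy (harmonic, 1 atm), above the reactant at its lowest located minimum.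

The treatment of low modes after Grimme gives each vibration an entropy between that of a harmonic oscillator and that of a free rotor, closer to the rotor the softer the vibration, while zero-point energy and enthalpy stay harmonic. That treatment yields a 27.3 kcal/mol barrier at ωB97M-V/def2-TZVP//B3LYP-D3(BJ)/def2-SVP in the gas phase, in free energy (low modes after Grimme, 1 atm), above the reactant at its lowest located minimum. On the other standard state, the step shows a 27.6 kcal/mol barrier at ωB97M-V/def2-TZVP//B3LYP-D3(BJ)/def2-SVP in the gas phase, in free energy (harmonic, 1 M), above the reactant at its lowest located minimum. Its counterpart with the Grimme treatment is a 27.3 kcal/mol barrier at ωB97M-V/def2-TZVP//B3LYP-D3(BJ)/def2-SVP in the gas phase, in free energy (low modes after Grimme, 1 M), above the reactant at its lowest located minimum.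

The method can change too, with the structures left alone. Here, the barrier in electronic energy above the reactant at its lowest located minimum in the gas phase, always with the saddle point and the minima on both sides as optimised at B3LYP-D3(BJ)/def2-SVP, comes to 17.7 kcal/mol at B3LYP-D3(BJ)/def2-SVP, 20.1 kcal/mol at B3LYP/6-31G(d), 23.7 kcal/mol at ωB97X-D/def2-SVP and 31.0 kcal/mol at ωB97M-V/def2-TZVP. Two of those methods can be set directly against the one that made the geometries. With B3LYP-D3(BJ)/def2-SVP as the reference, B3LYP/6-31G(d)//B3LYP-D3(BJ)/def2-SVP gives a barrier, counted from the reactant at its lowest located minimum, that is 2.4 kcal/mol higher, in electronic energy in the gas phase. Likewise, with B3LYP-D3(BJ)/def2-SVP as the reference, ωB97X-D/def2-SVP//B3LYP-D3(BJ)/def2-SVP gives a barrier, counted from the reactant at its lowest located minimum, that is 6.0 kcal/mol higher, in electronic energy in the gas phase.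

Solvent comes in last, through four continuum treatments. Going from the gas phase to a conductor-like polarizable continuum model of toluene at B3LYP-D3(BJ)/def2-SVP, in electronic energy, raises the barrier, counted from the reactant at its lowest located minimum, by 1.9 kcal/mol, and going from the gas phase to the SMD (solvation model based on density) continuum model of toluene at B3LYP-D3(BJ)/def2-SVP, in electronic energy, raises the barrier, counted from the reactant at its lowest located minimum, by 1.3 kcal/mol. For the second solvent, going from the gas phase to a conductor-like polarizable continuum model of acetonitrile at B3LYP-D3(BJ)/def2-SVP, in electronic energy, raises the barrier, counted from the reactant at its lowest located minimum, by 3.5 kcal/mol, and going from the gas phase to the SMD (solvation model based on density) continuum model of acetonitrile at B3LYP-D3(BJ)/def2-SVP, in electronic energy, raises the barrier, counted from the reactant at its lowest located minimum, by 3.1 kcal/mol.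

That leaves the question of where the step ends up. The path closes with a reaction energy of -1.5 kcal/mol at ωB97M-V/def2-TZVP//B3LYP-D3(BJ)/def2-SVP in the gas phase, in electronic energy, between the minima at the two ends of the path. The geometry calculation has a reaction energy of -10.3 kcal/mol at B3LYP-D3(BJ)/def2-SVP in the gas phase, in electronic energy, between the minima at the two ends of the path. The two sides as free molecules show a reaction energy of 3.7 kcal/mol at ωB97M-V/def2-TZVP//B3LYP-D3(BJ)/def2-SVP in the gas phase, in electronic energy, between the separate, relaxed molecules of the two sides. The blind forecast of -8.0 kcal/mol for the reaction energy in electronic energy between the separate, relaxed molecules of the two sides at ωB97M-V/def2-TZVP//B3LYP-D3(BJ)/def2-SVP in the gas phase was 11.7 kcal/mol too low.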